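Start at the reactant end of the path, where every bond is still as drawn on the left of this reaction: `C[C:9]1=[C:2](C)[C@H:6](c2ccoc2)[C:1]1=O>>C[C:9](/[C:2](C)=[CH:6]/c1ccoc1)=[C:1]=O`. The step drawn here, read from left to right, is an electrocyclic ring opening of a cyclobutenone to a vinylketene.

Notes to self, going through the left side atom by atom. The reactant has a four-membered ring made of carbon atoms alone. C1 is the carbonyl carbon: its oxygen stands outside the ring, and its two ring neighbours are C6 and C9. C9 carries a methyl group and is double-bonded to C2. C2 carries a methyl group of its own and is singly bonded to C6. That leaves C6, the saturated ring carbon, which carries one hydrogen and a furan ring. The furan is attached through a carbon one atom removed from its oxygen. C6 is also the one stereocentre drawn in the reactant.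

Now the right side, `C[C:9](=[C:1]=O)/[C:2](C)=[CH:6]/c1ccoc1`. The four-membered ring is gone, and the furan ring is untouched. C1 is now the central carbon of the ketene, double-bonded to its oxygen and to C9. C9 keeps its methyl group and is singly bonded to C2. C2 keeps its methyl group too and is double-bonded to C6. C6 keeps its hydrogen and its furan ring, and the stereocentre is gone.

So the bookkeeping goes like this. C1-C6 breaks, and it is the one bond lost. Nothing forms between atoms that were apart on the left. The remaining changes lie along atoms that stay joined: C1-C9 rises to a double bond, C2-C6 rises to a double bond, and C9-C2 drops to a single bond.

What sits on the reacting atoms, for quick reference: the two ends of the breaking bond are C1, with its oxygen, and C6, with the furan ring and the hydrogen. The two carbons between them, C9 and C2, bear one methyl group each and carry no hydrogen.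

Energies are electronic, at B3LYP-D3(BJ)/def2-SVP in the gas phase, counted from the minimum at the reactant end of the path; how far a bond has come means the share made of its change in Wiberg bond order between the path's two ends. This step's barrier is 23.0 kcal/mol and its reaction energy +3.1 kcal/mol. The saddle point in numbers: C1-C6 2.12 Å (bond order 0.40). 58%: so far the breaking bond has come at the saddle point; over 632 steps of the class, computed alike, the median is 59%, and the middle eight tenths run from 56% to 63%: this step lies inside that span. These steps split at their median reaction energy, -1.5 kcal/mol: the half with the lower reaction energies has its saddle points at a median of 58%, the other half at 60%: in this class the bonds have come less far at the saddle points of the steps with the lower reaction energies; this step is of the half with the higher reaction energies. Three classes computed alike, in the order of their median reaction energies, each with that median and with the median of how far the bonds have come at its saddle points: 273 steps of the kind a 1,3-dipolar cycloaddition of a nitrile imine to an alkene: -56.0 kcal/mol, 23%; 614 steps of the kind a hetero-Diels-Alder reaction of a diene with a heterodienophile: -15.4 kcal/mol, 43%; this step's own class, 632 steps: -1.5 kcal/mol, 59%. In this step's class the bonds have come within 4 points of the class's median in eight of ten or more of the steps: so much to allow for on a next step of the class; less far the lower that next step's reaction energy.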